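`CC(C)O[C@@H:4]1[C:7](C)=[CH:6][S:9]1>>CC(C)O/[CH:4]=[C:7](\C)[CH:6]=[S:9]`

`C[C:7]1=[CH:6][S:9][C@H:4]1C1CC1>>C/[C:7]([CH:6]=[S:9])=[CH:4]\C1CC1`

The two reactions shown share their class: either one, taken from left to right as drawn, is a four-electron ring opening of a 2H-thiete.

The single change between the two structures is the group on C4: an isopropoxy group, attached through its oxygen, in the isopropoxy member, and a cyclopropyl group, attached through a ring carbon, in the cyclopropyl member. The left-hand side of each reaction is a four-membered ring of one sulfur and three carbons, with one double bond in the ring. The right-hand side is an open chain running C4, C7, C6, S9, with sulfur at its end. In both reactions S9-C4 breaks, S9-C6 rises to a double bond, C7-C4 rises to a double bond, and C6-C7 drops to a single bond. On the left-hand side the changed group sits on C4, one end of the S9-C4 bond; on the right-hand side it sits on the same atom, at one end of the C7-C4 double bond.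

Gas phase and electronic energy are common to the four reaction energies; two reaction energies within 1.0 kcal/mol of each other are too close to call; otherwise the more negative one is named as the lower; one definition serves both members: right-hand side less left-hand side, taken between the reactant and the product, each at its lowest located minimum; the four numbers rest on the structures optimised at B3LYP-D3(BJ)/def2-SVP.

At B3LYP-D3(BJ)/def2-SVP, -15.8 kcal/mol is computed as the reaction energy of the isopropoxy member, -10.7 kcal/mol as that of the cyclopropyl member; the difference comes to 5.1 kcal/mol, and the lower value belongs to the isopropoxy member.

The reaction energies at B3LYP-D3(BJ)/def2-TZVP are -15.2 kcal/mol (the isopropoxy member) and -10.7 kcal/mol (the cyclopropyl member), so that the isopropoxy member lies 4.5 kcal/mol lower.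

The difference, the cyclopropyl member's reaction energy less the isopropoxy member's, is what a formal exchange would cost or give: the cyclopropyl member's reaction forwards together with the isopropoxy member's backwards.

From B3LYP-D3(BJ)/def2-SVP to B3LYP-D3(BJ)/def2-TZVP, +0.6 kcal/mol is the shift of the isopropoxy member's reaction energy and 0.0 kcal/mol that of the cyclopropyl member's; the difference between the two changes by 0.6 kcal/mol, from +5.1 kcal/mol to +4.5 kcal/mol.

In this class, where 54 pairs of 45 reactions are counted, signs aside, the median is 0.4 kcal/mol for a reaction energy's shift and 0.5 kcal/mol for a difference's change, and 1.2 kcal/mol bounds the change in eight pairs out of ten; for the 40 pairs that can be ranked at B3LYP-D3(BJ)/def2-SVP, the ranking at B3LYP-D3(BJ)/def2-TZVP is the same in 38, reversed in none and too close to call in 2; this pair was itself counted.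

If the pair is a new one of this class, the difference at B3LYP-D3(BJ)/def2-TZVP can be put equal to the one at B3LYP-D3(BJ)/def2-SVP, a rule that is off by 1.2 kcal/mol or less eight times out of ten; in 38 of the 40 ranked pairs the lower member stays the same; for a single reaction energy the median shift, 0.4 kcal/mol, is not above the 0.5 kcal/mol by which a difference changes; the counts compare one setting with the other and give no verdict on either level.

The rule, applied to this pair, misses by 0.6 kcal/mol, within the 1.2 kcal/mol allowed; the ranking is the same both times: the isopropoxy member lies lower at B3LYP-D3(BJ)/def2-SVP and at B3LYP-D3(BJ)/def2-TZVP.

How often such an estimate holds was counted on some computed cases of the class; for further cases it may hold less often.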